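The bonds to be made and broken carry their atom labels in the reaction as drawn: `[CH:1]#[N+:7][CH2-:8].CO/[CH:9]=[CH:5]/[N+](=O)[O-]>>CO[C@H:9]1[CH2:8][N:7]=[CH:1][C@@H:5]1[N+](=O)[O-]`.

The step drawn here, read from left to right, is a 1,3-dipolar cycloaddition of a nitrile ylide to an alkene.

What are the two partners? The ylide is a chain of three heavy atoms: C1, N7 and C8. C1 carries one hydrogen and is drawn with a triple bond to N7. N7 carries a formal plus charge and is also bonded to C8. C8 is a methylene end with a formal minus charge. Neither end of the chain bears any group beyond its hydrogens. The alkene has C9 and C5 joined by a double bond, and each of these two carbons carries one hydrogen.

Which groups stand at the alkene's two carbons? C9 bears a methoxy group, attached through its oxygen. C5 bears a nitro group, attached through its nitrogen. That nitrogen is drawn with a formal plus charge, with one oxygen double-bonded to it and the other carrying a formal minus charge. The methoxy and nitro groups are drawn trans across the double bond.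

What lies next to the reacting atoms of the ylide? N7 is the neighbour of both C1 and C8, so one nitrogen stands between the two ends.

Which end goes to which carbon? C1-C5 forms between the triple-bonded end of the ylide and the carbon with the nitro group. C8-C9 forms between the methylene end and the carbon with the methoxy group. C5-C9 drops to a single bond. The triple bond of the ylide is drawn as a double bond in the product, still between C1 and N7. N7 stays joined to C8, by a bond drawn single on both sides. Every atom of both partners ends up in the one product, and the drawing marks no bond as broken.

What does the product look like? It is a five-membered ring with one nitrogen in it. Going round, its atoms are C1, C5, C9, C8 and N7. C1 keeps its hydrogen and is double-bonded to N7. C5 holds the nitro group and C9 the methoxy group, on neighbouring ring atoms, and both carbons are drawn as stereocentres. C8 keeps its two hydrogens and lies between C9 and N7.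

Energies are electronic, at B3LYP-D3(BJ)/def2-SVP in the gas phase, counted from the complex of the two partners; how far a bond has come means the share made of its change in Wiberg bond order between the path's two ends. 12.1 kcal/mol is the barrier, -53.7 kcal/mol the reaction energy. The saddle point has C1-C5 at 2.45 Å (bond order 0.21) and C8-C9 at 2.25 Å (bond order 0.32). There the two forming bonds have come 27% of their way on the mean; in its class, 166 steps computed alike, the median is 23% and eight of ten lie between 17% and 27%: this step lies at the upper edge of that span, within a point of its end. Up to a reaction energy of -61.9 kcal/mol, their median, these steps make up the more downhill half, with saddle points at a median of 22%; the other half at 24%: in this class the bonds have come less far at the saddle points of the more downhill steps; this step is of the less downhill half. Beside two other classes computed alike, from the most downhill on, each with its median reaction energy and the median of how far the bonds have come at its saddle points: this step's own class, 166 steps: -61.9 kcal/mol, 23%; 43 steps of the kind a retro-Diels-Alder loss of an alkene from a bicyclooctadiene to an arene: -10.3 kcal/mol, 50%; 333 steps of the kind a cheletropic loss of carbon monoxide from a cyclic ketone to a diene: +28.4 kcal/mol, 58%. Within 6 points of the median of this step's class: there lie eight of ten or more of its steps, and so much a next step of the class has to allow for; less far the more downhill that next step is. On the same geometries the more reliable ωB97M-V/def2-TZVP gives this step a reaction energy of -63.0 kcal/mol. At ωB97M-V/def2-TZVP the median reaction energy for this step's class would be about -70 kcal/mol in place of -61.9 kcal/mol.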